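`Cl[c:7]1o[cH:5][cH:1][cH:4]1.O=C1C=C(Br)C(=O)[CH:3]=[CH:2]1`

Chlorine sits on C7 of the furan, next to the ring oxygen, while C5, the other carbon beside that oxygen, carries hydrogen. In the quinone, C2 and C3 each carry hydrogen and each stands next to a carbonyl carbon. Bromine lies on the other ring double bond, and its carbon is bonded to the carbonyl carbon beside C3. The step as drawn is `Cl[c:7]1o[cH:5][cH:1][cH:4]1.O=C1C=C(Br)C(=O)[CH:3]=[CH:2]1>>O=C1C=C(Br)C(=O)[C@@H:3]2[C@H:5]3O[C@:7](Cl)([CH:4]=[CH:1]3)[C@H:2]12`. As drawn, from left to right, this step is a Diels-Alder reaction. Two bonds form, C7-C2 and C5-C3. C4-C1 rises to a double bond, while C7-C4, C1-C5 and C2-C3 each drop to a single bond.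

The saddle point of this step is endo, and at it the reacting atoms form a ring of six atoms. This saddle point and the minima on both sides were optimised at B3LYP-D3(BJ)/def2-SVP; every other level is a single point on those geometries. How high is the barrier at each level, what separates the two sides of the reaction, and how far does each barrier stand from that of the geometry's own level?

Unless the sentence names something else, read every energy as electronic energy at B3LYP-D3(BJ)/def2-SVP in the gas phase and every barrier as measured from the separated molecules. The calculation gives an 11.0 kcal/mol barrier above the separated molecules, in electronic energy at B3LYP-D3(BJ)/def2-SVP in the gas phase. The first single point yields a 22.0 kcal/mol barrier above the separated molecules, in electronic energy at B3LYP/6-31G(d)//B3LYP-D3(BJ)/def2-SVP in the gas phase. The second has a 12.4 kcal/mol barrier above the separated molecules, in electronic energy at ωB97X-D/def2-SVP//B3LYP-D3(BJ)/def2-SVP in the gas phase. The third shows a 14.8 kcal/mol barrier above the separated molecules, in electronic energy at M06-2X/def2-TZVP//B3LYP-D3(BJ)/def2-SVP in the gas phase. The fourth yields a 9.9 kcal/mol barrier above the separated molecules, in electronic energy at PBE0-D3(BJ)/def2-TZVP//B3LYP-D3(BJ)/def2-SVP in the gas phase.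

Now the two sides of the reaction. The geometry's own level gives a reaction energy that comes to -8.5 kcal/mol between the separate, relaxed molecules of the two sides, in electronic energy at B3LYP-D3(BJ)/def2-SVP in the gas phase. Taken in the same order, the first single point yields a reaction energy that comes to 0.8 kcal/mol between the separate, relaxed molecules of the two sides, in electronic energy at B3LYP/6-31G(d)//B3LYP-D3(BJ)/def2-SVP in the gas phase. The second has a reaction energy that comes to -14.7 kcal/mol between the separate, relaxed molecules of the two sides, in electronic energy at ωB97X-D/def2-SVP//B3LYP-D3(BJ)/def2-SVP in the gas phase. The third shows a reaction energy that comes to -8.8 kcal/mol between the separate, relaxed molecules of the two sides, in electronic energy at M06-2X/def2-TZVP//B3LYP-D3(BJ)/def2-SVP in the gas phase. The fourth yields a reaction energy that comes to -13.2 kcal/mol between the separate, relaxed molecules of the two sides, in electronic energy at PBE0-D3(BJ)/def2-TZVP//B3LYP-D3(BJ)/def2-SVP in the gas phase.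

Each barrier can now be set against that of the geometry's own level, in the same order. To begin, going from B3LYP-D3(BJ)/def2-SVP to B3LYP/6-31G(d)//B3LYP-D3(BJ)/def2-SVP, in electronic energy in the gas phase, raises the barrier, counted from the separated molecules, by 11.0 kcal/mol. Next, going from B3LYP-D3(BJ)/def2-SVP to ωB97X-D/def2-SVP//B3LYP-D3(BJ)/def2-SVP, in electronic energy in the gas phase, raises the barrier, counted from the separated molecules, by 1.4 kcal/mol. For the third single point, going from B3LYP-D3(BJ)/def2-SVP to M06-2X/def2-TZVP//B3LYP-D3(BJ)/def2-SVP, in electronic energy in the gas phase, raises the barrier, counted from the separated molecules, by 3.8 kcal/mol. For the fourth, going from B3LYP-D3(BJ)/def2-SVP to PBE0-D3(BJ)/def2-TZVP//B3LYP-D3(BJ)/def2-SVP, in electronic energy in the gas phase, lowers the barrier, counted from the separated molecules, by 1.1 kcal/mol.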